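Start with the groups at the reacting atoms, and read them off this drawing with me: `CN(C)C(=O)[C:7]1=[CH:9][CH:5]=[CH:6][CH2:4][CH2:12]1.[CH2:11]=[CH2:13]>>CN(C)C(=O)[c:7]1[cH:9][cH:5][cH:6][cH:4][cH:12]1.[CH3:11][CH3:13]`. The step drawn here, read from left to right, is a transfer of two hydrogens from a dihydroarene to an alkene, drawn as one step. What are the molecules? On the left you have `CN(C)C(=O)[C:7]1=[CH:9][CH:5]=[CH:6][CH2:4][CH2:12]1`, a six-membered carbon ring with two ring double bonds, C7-C9 and C5-C6, and ethene, `[CH2:11]=[CH2:13]`. On the right you have `CN(C)C(=O)[c:7]1[cH:9][cH:5][cH:6][cH:4][cH:12]1`, a benzene ring carrying the dimethylamide group, and ethane, `[CH3:11][CH3:13]`. Where do the moving hydrogens sit? H4 sits on C4 and H12 on C12, and each of these ring carbons is a methylene group, drawn with one further hydrogen. What stands beside them? The dimethylamide group stands on C7, the ring atom bonded to C12, while C4 is bonded to C6, an end of the C5-C6 double bond. On ethene, C11 and C13 are methylene ends with no substituent. Which bonds are gone on the right? H4-C4 breaks and C12-H12 breaks. Which are new? H4-C11 forms and H12-C13 forms, and C11-C13 drops to a single bond. And the ring? C4-C12 gains double-bond character, as do C4-C6, C12-C7 and C9-C5, each drawn single on the left, and C7-C9 and C5-C6 become bonds of the benzene ring. Geometries, harmonic frequencies and energies are all computed at B3LYP-D3(BJ)/def2-SVP in the gas phase; both reaction energies are taken between the separate, relaxed molecules of the two sides, the reactant side's energy being taken off the product side's; in this class two molecules become two others; 298.15 K, every species an ideal gas at 1 atm. In electronic energy the reaction energy is -42.2 kcal/mol, in free energy -40.9 kcal/mol: this step's correction comes to +1.3 kcal/mol. By itself the entropy term is +0.4 kcal/mol: no molecule is gained or lost, so little free motion is traded for vibration or back; the rest of the correction, +0.9 kcal/mol, is zero-point energy and thermal enthalpy. Whatever the class, over 2,071 computed steps in which two molecules become two others, the largest with 23 non-hydrogen atoms, the median of the corrections is +1.9 kcal/mol and four in five fall between +0.1 kcal/mol and +3.7 kcal/mol; so a step of no known class is estimated by its electronic reaction energy plus 1.9 kcal/mol, with 1.8 kcal/mol as the margin. A step run backwards has the opposite correction, though, so that estimate holds only for steps like those counted. +1.2 kcal/mol is the median correction of 42 counted steps of this one class; four in five of them lie from +0.2 kcal/mol to +1.7 kcal/mol; this step lies inside that range. For a further step of the class: add 1.2 kcal/mol to its electronic reaction energy to obtain the one in free energy; margin 1.0 kcal/mol (how far that range reaches from its median); both margins are on the correction between the two kinds of energy, neither on the level's own error. Worked on this step, the rule by the count of molecules gives -40.3 kcal/mol; computed: -40.9 kcal/mol; 0.6 kcal/mol apart, inside the count's margin of 1.8 kcal/mol. By the class's rule the estimate is -42.2 kcal/mol plus 1.2 kcal/mol, or -41.0 kcal/mol: a gap of 0.1 kcal/mol to the computed -40.9 kcal/mol, inside that rule's margin of 1.0 kcal/mol; the nearer estimate is the class's.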